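`CC(=O)[C@@]1(C)C[C@:4]2(C)[N:7]=[N:3][C@H:5]1[N:8]=[N:1]2`

C4 carries a methyl group and is joined to a methylene carbon; C5 carries a hydrogen and is joined to a ring carbon that bears a methyl group and an acetyl group. These two carbons are the bridgeheads of the reactant `CC(=O)[C@@]1(C)C[C@:4]2(C)[N:7]=[N:3][C@H:5]1[N:8]=[N:1]2`, and three two-atom bridges link them: N7 and N3, N8 and N1, and the two ring carbons just named. Every ring of the drawn reactant has six members. The products are `CC(=O)[C@]1(C)[CH:5]=[N:3][N:7]=[C:4](C)C1`, a six-membered ring, and `[N:8]#[N:1]`. Two bonds break, C4-N1 and N8-C5. N1 and N8 leave as dinitrogen, and N1-N8 ends as its triple bond. In the ring that remains, C4-N7 and C5-N3 each rise to a double bond, and N3-N7 drops to a single bond. The acetyl group and both methyl groups stay as drawn.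

The forecaster reasoned that the reactant would fall apart as a retro-cycloaddition. The forecaster concluded that the path would run in one stage, through a single transition state and with no intermediate. The forecaster expected a strong driving force, because dinitrogen would leave with its triple bond and the remaining ring would gain a conjugated chain of carbon and nitrogen atoms. With such a driving force the transition state should be early. The two breaking bonds should be stretched only modestly there. The barrier should then be low for a thermal pericyclic step. The forecaster argued that the bond from the more substituted C4 would be the weaker one. C4 should also tolerate developing positive character, so C4-N1 should lengthen ahead of N8-C5.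

What follows is electronic energy at B3LYP-D3(BJ)/def2-SVP in the gas phase wherever nothing else is named, with each barrier counted from the minimum at the reactant end of the path. By bond order is meant the Wiberg bond order in the IAO basis. Along the path, attention goes to C4-N1 and N8-C5, the two bonds that tie N1 and N8 to the bridgeheads. 26% into the stretch of the path in which the bonds change, the electronic energy at B3LYP-D3(BJ)/def2-SVP in the gas phase stands at 9.5 kcal/mol above the minimum at the reactant end of the path; C4-N1 is 1.79 Å long (bond order 0.60), N8-C5 is 1.76 Å long (0.64).

How far along the stretch does the transition state lie? The transition state comes at 30% of the stretch of the path in which the bonds change. The blind forecast that the transition state would be early does not hold: judged by how far the bond changes have come, the transition state is central. What height does the path reach at that point? The calculation finds a barrier in electronic energy above the minimum at the reactant end of the path at B3LYP-D3(BJ)/def2-SVP in the gas phase that comes to 9.8 kcal/mol. Beside this value stands a barrier in electronic energy above the minimum at the reactant end of the path at ωB97M-V/def2-TZVP//B3LYP-D3(BJ)/def2-SVP in the gas phase that comes to 12.6 kcal/mol. The blind forecast of 17.0 kcal/mol for the barrier in electronic energy above the minimum at the reactant end of the path at B3LYP-D3(BJ)/def2-SVP in the gas phase was 7.2 kcal/mol too high.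

Do the two bonds to the bridge change one after the other, or in the same motion? At the transition state, C4-N1 and N8-C5 are about equally far along. C4-N1 is half changed at 34% of the stretch of the path in which the bonds change. For the second bond, N8-C5 is half changed at 36% of that stretch. Now the sequence: the blind forecast that C4-N1 would change before N8-C5 along the path does not hold: along the path C4-N1 and N8-C5 change together.

The next place to look at lies close to the product end of the path, and the same two bonds are again the ones to read. 96% into the stretch of the path in which the bonds change, the electronic energy at B3LYP-D3(BJ)/def2-SVP in the gas phase stands at 18.3 kcal/mol below the minimum at the reactant end of the path; C4-N1 is 2.45 Å long (bond order 0.05), N8-C5 is 2.43 Å long (0.06). Seen from end to end, the blind forecast that the path would run in one stage holds: the path runs in one stage.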